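On the left of `CN(C)C(=O)[C@@:2](C)([CH3:1])[Se@@:9](C)=[O:5]>>CN(C)C(=O)[C:2](C)=[CH2:1].C[Se:9][OH:5]`, C2 carries a dimethylamide carbonyl group, a methyl group, the carbon C1 and the selenium Se9. The step drawn here, read from left to right, is a selenoxide syn elimination.

What is the reactant, seen from selenium? In `CN(C)C(=O)C(C)(C)[Se@@](C)=O`, Se9 has three partners: C2, a methyl group and O5, the oxygen drawn doubly bonded to it. C1 is a methyl carbon on C2, and H1 is one of its three hydrogens. The amide nitrogen bears two methyl groups.

What stands on the right? Two separate molecules. The amide `[CH2:1]=[C:2](C)C(=O)N(C)C` has a methylene end: C1 is that end, doubly bonded to C2. The small selenium molecule `C[Se:9][OH:5]` has Se9 bound to a methyl group and to O5, and O5 bears the former H1.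

Which bonds are new, and which are gone? H1-O5 forms, and it is the one new bond between the named atoms. H1-C1 breaks, and C2-Se9 breaks. H1 passes from C1 to O5. C1-C2 rises to a double bond. The selenium-oxygen bond is drawn double on the left and single on the right.

Both levels are run on one set of geometries, from B3LYP-D3(BJ)/def2-SVP; the energies are electronic, in the gas phase; each reaction energy is taken between the separate, relaxed molecules of the two sides. This step's reaction energy reads -6.1 kcal/mol at B3LYP/def2-SVP and 3.5 kcal/mol at B3LYP-D3(BJ)/def2-SVP; that is a shift of +9.6 kcal/mol; the reaction energy's sign turns between the two levels. Among the 99 steps counted for this class, the shift has its median at +8.2 kcal/mol; +6.4 kcal/mol to +11.7 kcal/mol holds eight of ten; this step, one of those counted, lies inside that span. With a further step of this class in hand, the reaction energy at B3LYP-D3(BJ)/def2-SVP is estimated as the one at B3LYP/def2-SVP plus 8.2 kcal/mol, give or take 3.5 kcal/mol, as far as that span reaches from the median; what the margin covers is the shift's spread among the counted steps, not the error of either level. Worked on this step, -6.1 kcal/mol plus 8.2 kcal/mol makes 2.1 kcal/mol; the calculation at B3LYP-D3(BJ)/def2-SVP has 3.5 kcal/mol; 1.4 kcal/mol apart, inside the margin.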